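Groups on the reacting atoms, read straight off the drawing: `COC(=O)[C:1]1=[C:3](OC(C)=O)[CH2:9][N:6]=[N:7][CH2:8]1>>COC(=O)[C:1]([C:3](OC(C)=O)=[CH2:9])=[CH2:8].[N:6]#[N:7]`. C1 carries a methyl ester group, bonded through the ester's carbonyl carbon, and C3 carries an acetoxy group, bonded through oxygen. C1 and C3 are the two ends of the carbon-carbon double bond in `COC(=O)[C:1]1=[C:3](OC(C)=O)[CH2:9][N:6]=[N:7][CH2:8]1`. C8 and C9 are methylene carbons, each with two hydrogens and no other group. C8 sits next to C1, so the ester group is one atom away from C8. C9 sits next to C3, so the acetoxy group is one atom away from C9. N6 is bonded to C9, N7 is bonded to C8, and N6 and N7 are joined by a double bond. Counting round, the reactant is a six-membered ring of four carbons and two nitrogens. The two sides of the ring differ by their groups: the ester side has C1 and C8, the acetoxy side has C3 and C9.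

As drawn, from left to right, this step is a retro-Diels-Alder loss of dinitrogen from a 3,6-dihydropyridazine to a diene.

Now the bookkeeping, left to right. C9-N6 breaks and C8-N7 breaks: these are the two bonds that tie the nitrogens to the carbons. The remaining changes are shifts among bonds already present in the drawing. C9-C3 rises to a double bond, C1-C8 rises to a double bond, and C3-C1 drops to a single bond. N7-N6 is drawn double in the ring and triple in dinitrogen, `N#N`, which leaves as a molecule of its own. What stays behind is the open-chain diene `[CH2:9]=[C:3](OC(C)=O)[C:1](=[CH2:8])C(=O)OC`, a row of four carbons running C9, C3, C1, C8, with methylene ends at C9 and C8. The ester group is still on C1 and the acetoxy group is still on C3, and these are now the two inner carbons of the chain. Both groups come through the step as drawn with their own bonds unchanged. Each methylene end keeps its two hydrogens, and each now has its double bond to the inner carbon that bears a group.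

How far a bond has come means the share that it has made of its change in Wiberg bond order between the path's two ends; energies are electronic, at B3LYP-D3(BJ)/def2-SVP, in the gas phase, counted from the minimum at the reactant end of the path. The barrier comes to 9.6 kcal/mol, the reaction energy to -30.8 kcal/mol. The saddle point has C9-N6 at 1.96 Å (bond order 0.51) and C8-N7 at 1.71 Å (bond order 0.67). At the saddle point the two breaking bonds have come 38% of their way on the mean; its class, 337 steps computed alike, has a median of 39%, with eight of ten from 35% to 41%: this step lies inside that span. Halved at the median of their reaction energies, -31.5 kcal/mol, these steps show a median of 38% at the saddle points of the more downhill half and of 39% in the other half: within a point of each other: in this class the two halves do not part; this step is of the less downhill half. From class to class: of the 167 classes computed alike, the third whose median reaction energies are the most downhill (-107.9 kcal/mol to -35.0 kcal/mol) has its classes' saddle points at a median of 26%, the middle third 39%, the third at the uphill end (-7.8 kcal/mol to +38.4 kcal/mol) 51%; this step's class, at -31.5 kcal/mol, is of the middle third; for related steps textbooks know this direction, the more downhill the earlier the saddle point, as the Hammond postulate. A next step of this step's class has 4 points to allow for around the class's median: eight of ten or more of its steps keep within that. For steps of this kind the more reliable ωB97M-V/def2-TZVP puts the reaction energy about 5 kcal/mol lower than B3LYP-D3(BJ)/def2-SVP does, which would make it about -36 kcal/mol for this step. At ωB97M-V/def2-TZVP the median reaction energy for this step's class would be about -36 kcal/mol in place of -31.5 kcal/mol.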